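`O=[C:2]=[C:9](Cl)Cl.CC(C)(C(=O)C(F)(F)F)[C:7]#[CH:1]>>CC(C)(C(=O)C(F)(F)F)[C:7]1=[CH:1][C:2](=O)[C:9]1(Cl)Cl`

`O=[C:2]=[C:9](Cl)Cl.CC(C)([Si](C)(C)C)[C:7]#[CH:1]>>CC(C)([Si](C)(C)C)[C:7]1=[CH:1][C:2](=O)[C:9]1(Cl)Cl`

The two reactions drawn here belong to one class: read from left to right, each is a [2+2] cycloaddition of a ketene with an alkyne to a cyclobutenone.

In the trifluoroacetyl member and the trimethylsilyl member alike, the ketene is the same molecule: C2 carries the oxygen in a double bond and is joined by a second double bond to C9, which bears two chlorine atoms. The alkyne is built alike up to one point: C1 is the terminal carbon and holds one hydrogen, C7 is its triple-bonded neighbour, and C7 is attached to a quaternary carbon bearing two methyl groups. Two new bonds form in each member: C9-C7 and C2-C1. C9-C2 drops to a single bond, and C1-C7 goes from a triple to a double bond.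

The one group that is changed is the fourth substituent on the quaternary carbon: a trifluoroacetyl group, attached through its carbonyl carbon, in the trifluoroacetyl member, and a trimethylsilyl group, attached through silicon, in the trimethylsilyl member. This group stands on no atom that gains a bond, but on a neighbour of one; the quaternary carbon lies between it and C7.

Each product is a four-membered ring, a cyclobutenone. Its ring runs C7, C1, C2, C9 and back to C7, with the carbon-oxygen double bond at C2, the two chlorine atoms at C9, the hydrogen at C1 and a double bond between C1 and C7. The quaternary carbon with its group stays on C7, outside the ring.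

No structure is optimised anew for either level: the geometries are those of B3LYP-D3(BJ)/def2-SVP; for either member a barrier is the height above the separated molecules; at 1.0 kcal/mol or less a gap counts as too close to call; every barrier below is an electronic energy in the gas phase.

The trifluoroacetyl member's barrier stands at 8.2 kcal/mol and the trimethylsilyl member's at 3.5 kcal/mol at B3LYP-D3(BJ)/def2-SVP; the trimethylsilyl member's is the lower by 4.7 kcal/mol.

At B3LYP-D3(BJ)/def2-TZVP the barrier is 12.0 kcal/mol for the trifluoroacetyl member and 5.8 kcal/mol for the trimethylsilyl member: the trimethylsilyl member has the lower barrier, by 6.2 kcal/mol.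

Between B3LYP-D3(BJ)/def2-SVP and B3LYP-D3(BJ)/def2-TZVP the two barriers move by +3.8 kcal/mol (the trifluoroacetyl member) and +2.3 kcal/mol (the trimethylsilyl member); taken as the trimethylsilyl member's barrier less the trifluoroacetyl member's, the gap is -4.7 kcal/mol at B3LYP-D3(BJ)/def2-SVP and -6.2 kcal/mol at B3LYP-D3(BJ)/def2-TZVP, a move of 1.5 kcal/mol.

For the 73 pairs counted in this class, which 68 reactions make up, the same change of level moves a barrier by 3.0 kcal/mol in the median and a pair's gap by 0.9 kcal/mol, sizes without sign; eight of ten gaps move by 1.4 kcal/mol or less; taken over the 62 pairs whose gap is called at B3LYP-D3(BJ)/def2-SVP: the same order at B3LYP-D3(BJ)/def2-TZVP in 58, the other order in none, too close to call in 4; this pair is one of those counted.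

With a further pair of the class in view, carry the gap over from B3LYP-D3(BJ)/def2-SVP to B3LYP-D3(BJ)/def2-TZVP unchanged and allow 1.4 kcal/mol, which covers eight cases of ten; a barrier by itself moves by 3.0 kcal/mol in the median, at least twice as far as a gap (0.9 kcal/mol); what is counted is what the change of level does to a pair's gap, not the error of either level.

For this pair the gap's move is 1.5 kcal/mol: beyond the 1.4 kcal/mol that covers eight cases of ten; the order of the two holds, with the trimethylsilyl member the lower at B3LYP-D3(BJ)/def2-SVP as at B3LYP-D3(BJ)/def2-TZVP.

How often such an estimate holds was counted on some computed cases of the class; for further cases it may hold less often.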